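I start with the bonds in `C[C:3](/[CH:8]=[C:4](/C1CC1)[CH:7]=[CH2:9])=[C:6]=O>>C[C:3]1=[CH:8][C:4](C2CC2)=[CH:7][CH2:9][C:6]1=O`. C6-C9 forms. That is the one new bond, and no bond breaks as drawn. The rest is a shift of double bonds. C6-C3 drops to a single bond. C8-C4 drops to a single bond. C7-C9 drops to a single bond. C3-C8 rises to a double bond. C4-C7 rises to a double bond. As drawn, from left to right, this step is a six-electron ring closure of a dienylketene to a cyclohexa-2,4-dienone. The product holds a six-membered carbon ring with a ketone in it. I check the neighbours now. C6 carries the oxygen. C9 is a bare methylene end. A methyl group sits on C3 and a cyclopropyl group sits on C4.

I go to the transition state. How long is the new bond there? The optimised structure has C6-C9 at 2.23 Å at the transition state, against C6-C9 at 1.53 Å at the product end of the path. To go further I need bond orders, and by bond order is meant the Wiberg bond order in the IAO basis, by charge the IAO charge, at B3LYP-D3(BJ)/def2-SVP. How far has the new bond come? C6-C9 has made 26% of its change in bond order at the transition state. I write down a C6-C9 bond order of 0.27. Next, the three bonds that end up single. I find a C6-C3 bond order of 1.45, a C8-C4 bond order of 1.53 and a C7-C9 bond order of 1.63. The two that end up double show a C3-C8 bond order of 1.25 and a C4-C7 bond order of 1.22. Where does that put the saddle point between reactant and product? The saddle point is early, and along the path the bonds change in one stage.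

What about charge at the two ends of the new bond? At the oxygen-bearing end I read a charge of 0.42 e on C6 at the reactant end of the path and a charge of 0.38 e on C6 at the transition state. At the methylene end I read a charge of -0.28 e on C9 at the reactant end of the path and a charge of -0.32 e on C9 at the transition state.

Now the energies, and I fix the ground for them: the level here is ωB97M-V/def2-TZVP//B3LYP-D3(BJ)/def2-SVP in the gas phase and the kind of energy electronic energy with zero-point energy, save where another is named; a barrier is measured from the reactant at its lowest located minimum. How high is the climb? The calculation gives a barrier of 12.9 kcal/mol in electronic energy with zero-point energy above the reactant at its lowest located minimum at ωB97M-V/def2-TZVP//B3LYP-D3(BJ)/def2-SVP in the gas phase. Where does the step end? It ends with a reaction energy in electronic energy with zero-point energy between the reactant and the product, each at its lowest located minimum at ωB97M-V/def2-TZVP//B3LYP-D3(BJ)/def2-SVP in the gas phase that comes to -30.3 kcal/mol.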